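Student: My barrier for this cycloaddition has a different value at each level I try; how far apart do the values lie?

Tutor: Begin with the bonds. In `F/[CH:6]=[CH:9]/[CH:4]=[CH2:7].CC(=O)[C:3](C)=[CH2:1]>>CC(=O)[C@@:3]1(C)[C@@H:6](F)[CH:9]=[CH:4][CH2:7][CH2:1]1` two new bonds are needed: C7-C1 forms and C6-C3 forms. The partners are the fluorinated diene `[CH2:7]=[CH:4]/[CH:9]=[CH:6]/F` and the enone `[CH2:1]=[C:3](C)C(C)=O`. In the diene, C7-C4 drops to a single bond and C9-C6 drops to a single bond, while C4-C9 rises to a double bond. In the enone, C1-C3 drops to a single bond. C6 carries the fluorine, and C3 carries both the methyl group and the acetyl group, so the product `CC(=O)[C@]1(C)CCC=C[C@@H]1F` has two neighbouring stereocentres in its new ring. At the saddle point the reacting atoms form a ring of six atoms, the diene is s-cis and the approach is endo.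

The saddle point and the minima on both sides were optimised at B3LYP-D3(BJ)/def2-SVP in the gas phase. Every other level is a single point on those geometries. What is open, then? What does each change of level do to the barrier, and how high is the barrier at each level?

A convention comes before any energy: energies are given in electronic energy at B3LYP-D3(BJ)/def2-SVP in the gas phase, unless something else is named, and a barrier is counted from the separated molecules.

Take the shifts one at a time, starting with the same method in another basis set. For this saddle point, going from B3LYP-D3(BJ)/def2-SVP to B3LYP-D3(BJ)/def2-TZVP//B3LYP-D3(BJ)/def2-SVP, in electronic energy in the gas phase, raises the barrier, counted from the separated molecules, by 5.5 kcal/mol. Next come the two levels of the other family. With the first of them, going from B3LYP-D3(BJ)/def2-SVP to M06-2X/6-311+G(d,p)//B3LYP-D3(BJ)/def2-SVP, in electronic energy in the gas phase, raises the barrier, counted from the separated molecules, by 5.2 kcal/mol. With the second, going from B3LYP-D3(BJ)/def2-SVP to M06-2X/6-31G(d)//B3LYP-D3(BJ)/def2-SVP, in electronic energy in the gas phase, raises the barrier, counted from the separated molecules, by 2.7 kcal/mol.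

Now the barriers themselves, in the same order of levels. The geometry's own level yields a barrier of 9.5 kcal/mol in electronic energy above the separated molecules at B3LYP-D3(BJ)/def2-SVP in the gas phase. The first single point comes out as a barrier of 15.0 kcal/mol in electronic energy above the separated molecules at B3LYP-D3(BJ)/def2-TZVP//B3LYP-D3(BJ)/def2-SVP in the gas phase. The next has a barrier of 14.7 kcal/mol in electronic energy above the separated molecules at M06-2X/6-311+G(d,p)//B3LYP-D3(BJ)/def2-SVP in the gas phase. The remaining one puts the saddle point at a barrier of 12.2 kcal/mol in electronic energy above the separated molecules at M06-2X/6-31G(d)//B3LYP-D3(BJ)/def2-SVP in the gas phase.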